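`C[C:6]1=[CH:1][CH2:2][S:7](=O)(=O)[CH2:8][CH:3]=[C:4]1C(F)F>>C/[C:6]([CH:1]=[CH2:2])=[C:4](\C(F)F)[CH:3]=[CH2:8].O=[S:7]=O`

`C[C:6]1=[CH:1][CH2:2][S:7](=O)(=O)[CH2:8][CH:3]=[C:4]1Br>>C/[C:6]([CH:1]=[CH2:2])=[C:4](\Br)[CH:3]=[CH2:8].O=[S:7]=O`

Read from left to right, both reactions drawn here are of one class: each is a cheletropic loss of sulfur dioxide from a 2,7-dihydrothiepine 1,1-dioxide to a hexa-1,3,5-triene whose middle double bond is cis along the chain.

The single change between the two structures is the group on C4: the difluoromethyl member carries a difluoromethyl group there, and the bromo member a bromine atom. Each reactant is a seven-membered ring of six carbon atoms and one sulfur atom. The sulfur, S7, bears two oxygen atoms and stands between the methylene carbons C2 and C8. One ring double bond joins C1 and C6, the other joins C3 and C4, and C6 carries a methyl group. In both members, C2-S7 and C8-S7 break. C2-C1 rises to a double bond, C3-C8 rises to a double bond and C6-C4 rises to a double bond, while C1-C6 drops to a single bond and C4-C3 drops to a single bond. C4 is neither of the two carbons that lose a bond to S7; it is an end of C6-C4 and of C4-C3, and it stands two bonds from C8 by way of C3. The products of each reaction are sulfur dioxide and an open chain running C2, C1, C6, C4, C3, C8, with the methyl group on C6 and the varied group on C4.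

Each structure is the one optimised at B3LYP-D3(BJ)/def2-SVP, whatever the level of its energy; all barriers here are electronic energies in the gas phase; a gap is called only where it is larger than 1.0 kcal/mol; a barrier means, for both members, the height above the reactant at its lowest located minimum.

The barriers at B3LYP-D3(BJ)/def2-SVP are 23.5 kcal/mol for the difluoromethyl member and 21.8 kcal/mol for the bromo member: the two lie 1.7 kcal/mol apart, and the bromo member has the lower barrier.

The difluoromethyl member comes to a barrier of 28.4 kcal/mol at B3LYP-D3(BJ)/def2-TZVP, the bromo member to one of 26.6 kcal/mol; the gap is 1.8 kcal/mol, and the lower barrier is the bromo member's.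

Set against B3LYP-D3(BJ)/def2-SVP, B3LYP-D3(BJ)/def2-TZVP moves the difluoromethyl member's barrier by +4.9 kcal/mol and the bromo member's by +4.8 kcal/mol; with its sign, as the bromo member's barrier less the difluoromethyl member's, the gap reads -1.7 kcal/mol and then -1.8 kcal/mol: a move of 0.1 kcal/mol.

For the 128 pairs counted in this class, which 92 reactions make up, a barrier's move has a median size of 4.9 kcal/mol, a gap's move one of 0.2 kcal/mol, and eight of ten gaps move by no more than 0.6 kcal/mol; of the 67 pairs whose gap is called at B3LYP-D3(BJ)/def2-SVP, the order is kept at B3LYP-D3(BJ)/def2-TZVP by 60, turned round by none and too close to call for 7; this pair is one of those counted.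

Should a further pair of this class come up, what the gap is at B3LYP-D3(BJ)/def2-SVP serves as the estimate at B3LYP-D3(BJ)/def2-TZVP, and 0.6 kcal/mol is what eight of ten keep within; a single barrier is another matter: its median move, 4.9 kcal/mol, is at least twice the gap's, 0.2 kcal/mol; the 0.6 kcal/mol comes from the spread of the gaps' moves and holds nothing of the error of either level.

For this pair the gap's move is 0.1 kcal/mol: within the 0.6 kcal/mol of eight in ten; the order of the two holds, with the bromo member the lower at B3LYP-D3(BJ)/def2-SVP as at B3LYP-D3(BJ)/def2-TZVP.

How often such an estimate holds was counted on some computed cases of the class; for further cases it may hold less often.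

B3LYP-D3(BJ)/def2-TZVP puts the barriers too low: on the same geometries ωB97M-V/def2-TZVP gives 40.3 kcal/mol for the difluoromethyl member and 38.7 kcal/mol for the bromo member.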